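The structures in `C/[N+:4]([O-:3])=[CH:8]/C1CC1.C[C:1](C)=[CH:6][N+](=O)[O-]>>C[N:4]1[O:3][C@@H:6]([N+](=O)[O-])[C:1](C)(C)[C@H:8]1C1CC1` show the groups at once. C8 carries a cyclopropyl group and a hydrogen and is double-bonded to N4, which bears a methyl group and O3. C1 carries two methyl groups, while C6 carries a nitro group and a hydrogen. In the product, C8-C1 and O3-C6 are new bonds. C8-N4 drops to a single bond, and C1-C6 drops to a single bond. The product ring holds five atoms: N4, O3, C6, C1 and C8.

The step drawn here, read from left to right, is a 1,3-dipolar cycloaddition of a nitrone to an alkene.

The saddle point treated here is the exo one. From the structures alone, the forecaster reasoned that the nitro group would lower the energy of the alkene's empty orbital. That should make the addition reasonably facile electronically. Against this, the forecaster judged the C8-C1 bond demanding to make, since it would create a quaternary centre at C1. It thought the cyclopropyl group on C8 would add to that demand. It reasoned that O3 would attach to C6, the less electrophilic end, and that this direction would be somewhat disfavoured. The forecaster concluded that the barrier should exceed that of a less substituted case. For the energy of the whole step, the forecaster reasoned that trading two pi bonds for two sigma bonds should be strongly downhill. It thought that the quaternary carbon beside the cyclopropyl-bearing carbon would temper this release. The lost conjugation of the nitro group and the new ring were thought to temper it as well. It concluded that the step should be clearly exothermic but moderated.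

The question now is how high the barrier stands. The level is ωB97M-V/def2-TZVP//B3LYP-D3(BJ)/def2-SVP in the gas phase, the energies are given in electronic energy and a barrier is counted from the separated molecules, unless something else is named. For this saddle point the calculation finds a barrier that comes to 17.5 kcal/mol in electronic energy above the separated molecules at ωB97M-V/def2-TZVP//B3LYP-D3(BJ)/def2-SVP in the gas phase. The blind forecast of 17.0 kcal/mol for the barrier in electronic energy above the separated molecules at ωB97M-V/def2-TZVP//B3LYP-D3(BJ)/def2-SVP in the gas phase turned out 0.5 kcal/mol too low, which counts as a hit.

Zero-point energy is the first correction, and the same saddle point then shows a barrier that comes to 19.2 kcal/mol in electronic energy with zero-point energy above the separated molecules at ωB97M-V/def2-TZVP//B3LYP-D3(BJ)/def2-SVP in the gas phase. Seen from the geometry calculation, at B3LYP-D3(BJ)/def2-SVP in the gas phase, electronic energy with zero-point energy in place of electronic energy raises the barrier, counted from the separated molecules, by 1.7 kcal/mol.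

The enthalpy of activation is the heat content of the saddle point minus that of the separated molecules, with zero-point energy, thermal energy and the pressure-volume term included. The calculation places here a barrier that comes to 18.4 kcal/mol in enthalpy above the separated molecules at ωB97M-V/def2-TZVP//B3LYP-D3(BJ)/def2-SVP in the gas phase. At B3LYP-D3(BJ)/def2-SVP in the gas phase, enthalpy in place of electronic energy moves the barrier, counted from the separated molecules, by 0.9 kcal/mol: the two values count as about the same.

The next kind of energy is free energy, for which the harmonic treatment yields a barrier that comes to 34.3 kcal/mol in free energy (harmonic, 1 atm) above the separated molecules at ωB97M-V/def2-TZVP//B3LYP-D3(BJ)/def2-SVP in the gas phase. At B3LYP-D3(BJ)/def2-SVP in the gas phase, free energy (harmonic, 1 atm) in place of electronic energy raises the barrier, counted from the separated molecules, by 16.8 kcal/mol. Treating the low modes after Grimme gives a barrier that comes to 33.9 kcal/mol in free energy (low modes after Grimme, 1 atm) above the separated molecules at ωB97M-V/def2-TZVP//B3LYP-D3(BJ)/def2-SVP in the gas phase. The last choice is the standard state, and the harmonic treatment there comes to a barrier that comes to 32.4 kcal/mol in free energy (harmonic, 1 M) above the separated molecules at ωB97M-V/def2-TZVP//B3LYP-D3(BJ)/def2-SVP in the gas phase. With the low modes after Grimme, the same standard state brings a barrier that comes to 32.0 kcal/mol in free energy (low modes after Grimme, 1 M) above the separated molecules at ωB97M-V/def2-TZVP//B3LYP-D3(BJ)/def2-SVP in the gas phase.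

The step leads on to the product. The path has a reaction energy of -25.5 kcal/mol in electronic energy between the minima at the two ends of the path at ωB97M-V/def2-TZVP//B3LYP-D3(BJ)/def2-SVP in the gas phase. The same minima show a reaction energy of -17.7 kcal/mol in electronic energy between the minima at the two ends of the path at B3LYP-D3(BJ)/def2-SVP in the gas phase. The two sides have a reaction energy of -35.3 kcal/mol in electronic energy between the separate, relaxed molecules of the two sides at ωB97M-V/def2-TZVP//B3LYP-D3(BJ)/def2-SVP in the gas phase. As for the energy of the whole step, the blind forecast of -22.0 kcal/mol for the reaction energy in electronic energy between the separate, relaxed molecules of the two sides at ωB97M-V/def2-TZVP//B3LYP-D3(BJ)/def2-SVP in the gas phase turned out 13.3 kcal/mol too high.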